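`C[N-:6][N+:5]#[C:2]c1ccc(C#N)cc1.C[N:4]=[CH2:3]`

Two bonds have to be made, C2-N4 and N6-C3, in the step `C[N-:6][N+:5]#[C:2]c1ccc(C#N)cc1.C[N:4]=[CH2:3]>>C[N:6]1[N:5]=[C:2](c2ccc(C#N)cc2)[N:4](C)[CH2:3]1`. None has to be broken outright. N4-C3 drops to a single bond, and C2-N5, drawn as a triple bond in `C[N-:6][N+:5]#[C:2]c1ccc(C#N)cc1`, is drawn as a double bond in `C[N:6]1[CH2:3][N:4](C)[C:2](c2ccc(C#N)cc2)=[N:5]1`. N6-N5 is drawn single on both sides. As drawn, from left to right, this step is a 1,3-dipolar cycloaddition of a nitrile imine to an imine.

On the left, the nitrile imine carries a cyanophenyl group on C2 and a methyl group on N6. N5 stands between C2 and N6 and bears the formal positive charge, while N6 bears the formal negative one. Its partner `[CH2:3]=[N:4]C` has N4 as the imine nitrogen, joined by a double bond to C3 and by a single bond to a methyl group, and C3 is a methylene end. The cyano group is drawn alike on both sides. On the right, the five-membered ring runs N6, N5, C2, N4, C3 and back to N6; it carries no formal charge, and the methyl groups remain on N6 and N4.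

The drawings fix which atoms end up bonded to which. They leave open where the transition state lies, how high it stands, and how the two new bonds change relative to one another. What follows takes the path from the reactant end to the product end and reads only what the calculation supplies. Unless something else is named, an energy here is an electronic energy at B3LYP-D3(BJ)/def2-SVP in the gas phase and a barrier is counted from the complex of the two partners. By bond order is meant the Wiberg bond order in the IAO basis, by charge the IAO charge.

Where on the path does the transition state lie? 20% of the stretch of the path in which the bonds change lies before the transition state. The two forming bonds have made 18% of their change in bond order at the transition state, on average: by that measure (under 40% early, over 60% late) it is early; where it lies on the way, in per cent of the stretch, is another measure. How high does it stand? The calculation finds a barrier of 6.1 kcal/mol at B3LYP-D3(BJ)/def2-SVP in the gas phase, in electronic energy, above the complex of the two partners. Beside that figure stands a barrier of 7.6 kcal/mol at ωB97M-V/def2-TZVP//B3LYP-D3(BJ)/def2-SVP in the gas phase, in electronic energy, above the complex of the two partners.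

The pairs of atoms to read along the path are C2 with N4 and N6 with C3. 25% of the way along the stretch of the path in which the bonds change, the electronic energy at B3LYP-D3(BJ)/def2-SVP in the gas phase lies 5.7 kcal/mol above the complex of the two partners; C2-N4 measures 2.05 Å (bond order 0.34), N6-C3 measures 2.53 Å (0.17). The path runs in two stages through a single transition state, with no minimum between them.

Do the two new bonds change in concert, or one behind the other? Along the path N6-C3 lags behind C2-N4. In numbers, C2-N4 reaches half of its change at 33% of the stretch of the path in which the bonds change, and N6-C3 reaches half of its change at 69% of that stretch.

The same four atoms, C2, N4, N6 and C3, come up once more. 99% of the way along the stretch of the path in which the bonds change, the electronic energy at B3LYP-D3(BJ)/def2-SVP in the gas phase lies 46.0 kcal/mol below the complex of the two partners; C2-N4 measures 1.43 Å (bond order 1.03), N6-C3 measures 1.51 Å (0.94). The path goes on beyond the point at 99% of that stretch: the energy there is still 7.9 kcal/mol above the minimum at the product end of the path. For the step as a whole the calculation arrives at a -53.9 kcal/mol reaction energy at B3LYP-D3(BJ)/def2-SVP in the gas phase, in electronic energy, between the minima at the two ends of the path.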